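Before any number, what do the drawn structures alone say? In `CC(C)=C(C)[N:4]=[C:5]=N` the nitrogen N4 is bonded on one side to a fully substituted alkene carbon, which itself carries a methyl group and is double-bonded to a carbon with two methyl groups. On its other side N4 is double-bonded to C5, and C5 is double-bonded in turn to a terminal nitrogen that bears one hydrogen. The partner is `[H][H]`, nothing but Ha and Hb joined to each other. The product is `[H]/N=[CH:5]/[NH:4]C(C)=C(C)C`.

Setting the two sides against each other gives the list of changes. N4-Ha forms and C5-Hb forms. Ha-Hb breaks. In the drawing, N4-C5 drops to a single bond, while the double bond from C5 to the terminal nitrogen stays. The reacting atoms N4, C5, Hb and Ha close a ring of four atoms at the transition state.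

That leaves open what a sceptic has to ask. Where do the atoms stand near the reactant end of the path, and what is the energy there? Where on the path does the transition state lie? How high is it? Do the three bonds to hydrogen change as one event or in separate events? And where do they stand on the product side of the top?

Two conventions have to be fixed so that the numbers mean something. On the energies: what follows is electronic energy at B3LYP-D3(BJ)/def2-SVP in the gas phase wherever nothing else is named, with each barrier counted from the complex of the two partners. On the bonds: charges are IAO charges and bond orders are Wiberg bond orders in the IAO basis.

The thing to look at near the reactant end is the distance of each hydrogen from its future partner, and the state of the link within the hydrogen molecule. According to the calculation, 8% into the stretch of the path in which the bonds change, the electronic energy at B3LYP-D3(BJ)/def2-SVP in the gas phase stands at 30.3 kcal/mol above the complex of the two partners; C5-Hb is 1.96 Å long (bond order 0.03), N4-Ha is 1.80 Å long (0.04), Ha-Hb is 0.76 Å long (0.87).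

Next comes the question of the top. As for its place, the transition state comes at 54% of the stretch of the path in which the bonds change. By a second yardstick, judged by how far the bond changes have come, the transition state is central. Its height comes out as a barrier of 60.9 kcal/mol in electronic energy above the complex of the two partners at B3LYP-D3(BJ)/def2-SVP in the gas phase. A single-point energy on the same geometry gives a barrier of 63.1 kcal/mol in electronic energy above the complex of the two partners at ωB97M-V/def2-TZVP//B3LYP-D3(BJ)/def2-SVP in the gas phase.

How do the three bonds compare at that top? For the two new bonds, N4-Ha and C5-Hb are about equally far along at the transition state. For the old bond, at the transition state, Ha-Hb is further along than C5-Hb, and Ha-Hb is further along than N4-Ha at the transition state. Is there any resting place between these changes? On that, the path runs in one stage.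

What remains is the far side of the top, where the same three distances and bond orders are worth reading again, atom pair by atom pair. In the computed path, 74% into the stretch of the path in which the bonds change, the electronic energy at B3LYP-D3(BJ)/def2-SVP in the gas phase stands at 44.9 kcal/mol above the complex of the two partners; C5-Hb is 1.46 Å long (bond order 0.63), N4-Ha is 1.15 Å long (0.70), Ha-Hb is 1.29 Å long (0.09).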